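Notes to self, drawn as `CC[C:7]#[C:4][CH2:6][O:8][S:5]C>>CC[C:7](=[C:4]=[CH2:6])[S@:5](C)=[O:8]`: on the left, C7 carries the ethyl group and is joined by a triple bond to C4. C4 is bonded to the methylene carbon C6, C6 holds O8, and O8 is bonded to S5, which carries a methyl group. On the right, S5 is bonded to C7, to its methyl group and to O8. C7-S5 forms and C6-O8 breaks. C4-C6 rises to a double bond, and O8-S5 gains double-bond character. C7-C4 is triple on the left and double on the right. The step drawn here, read from left to right, is a [2,3]-sigmatropic rearrangement of a propargylic sulfenate to an allenyl sulfoxide.

At the saddle point the reacting atoms form a ring of five atoms. That saddle point and the minima on both sides were optimised at B3LYP-D3(BJ)/def2-SVP, and each of the other levels is a single point on those geometries. How high is the barrier at each level? And how far does each value lie from the value at the geometry's own level?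

Convention for these notes: unless the sentence names something else, read every energy as electronic energy at B3LYP-D3(BJ)/def2-SVP in the gas phase and every barrier as measured from the reactant at its lowest located minimum. The reference value is a barrier of 22.2 kcal/mol at B3LYP-D3(BJ)/def2-SVP in the gas phase, in electronic energy, above the reactant at its lowest located minimum. With another basis set on the same geometries, the step has a barrier of 20.9 kcal/mol at B3LYP-D3(BJ)/6-31G(d)//B3LYP-D3(BJ)/def2-SVP in the gas phase, in electronic energy, above the reactant at its lowest located minimum. A second functional, taken with two basis sets, has a barrier of 23.4 kcal/mol at PBE0-D3(BJ)/def2-SVP//B3LYP-D3(BJ)/def2-SVP in the gas phase, in electronic energy, above the reactant at its lowest located minimum. Its partner entry is a barrier of 17.7 kcal/mol at PBE0-D3(BJ)/def2-TZVP//B3LYP-D3(BJ)/def2-SVP in the gas phase, in electronic energy, above the reactant at its lowest located minimum. A third functional brings a barrier of 25.6 kcal/mol at M06-2X/def2-TZVP//B3LYP-D3(BJ)/def2-SVP in the gas phase, in electronic energy, above the reactant at its lowest located minimum. The list of barriers closes with a barrier of 29.1 kcal/mol at ωB97X-D/def2-SVP//B3LYP-D3(BJ)/def2-SVP in the gas phase, in electronic energy, above the reactant at its lowest located minimum.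

Now the reaction energies, in the same order of levels. The reference entry is a 5.5 kcal/mol reaction energy at B3LYP-D3(BJ)/def2-SVP in the gas phase, in electronic energy, between the reactant and the product, each at its lowest located minimum. Next in the list stands a 3.3 kcal/mol reaction energy at B3LYP-D3(BJ)/6-31G(d)//B3LYP-D3(BJ)/def2-SVP in the gas phase, in electronic energy, between the reactant and the product, each at its lowest located minimum. The single points of the second functional give a 4.7 kcal/mol reaction energy at PBE0-D3(BJ)/def2-SVP//B3LYP-D3(BJ)/def2-SVP in the gas phase, in electronic energy, between the reactant and the product, each at its lowest located minimum. Beside that entry goes a -6.5 kcal/mol reaction energy at PBE0-D3(BJ)/def2-TZVP//B3LYP-D3(BJ)/def2-SVP in the gas phase, in electronic energy, between the reactant and the product, each at its lowest located minimum. The third functional has a 0.5 kcal/mol reaction energy at M06-2X/def2-TZVP//B3LYP-D3(BJ)/def2-SVP in the gas phase, in electronic energy, between the reactant and the product, each at its lowest located minimum. For the final level, the calculation has an 8.3 kcal/mol reaction energy at ωB97X-D/def2-SVP//B3LYP-D3(BJ)/def2-SVP in the gas phase, in electronic energy, between the reactant and the product, each at its lowest located minimum.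

How far does each barrier lie from the reference? Same order once more, opening with the change of basis set: with B3LYP-D3(BJ)/def2-SVP as the reference, B3LYP-D3(BJ)/6-31G(d)//B3LYP-D3(BJ)/def2-SVP gives a barrier, counted from the reactant at its lowest located minimum, that is 1.3 kcal/mol lower, in electronic energy in the gas phase. For the next entry, with B3LYP-D3(BJ)/def2-SVP as the reference, PBE0-D3(BJ)/def2-SVP//B3LYP-D3(BJ)/def2-SVP gives a barrier, counted from the reactant at its lowest located minimum, that is 1.2 kcal/mol higher, in electronic energy in the gas phase. Its partner entry reads as a shift of its own: with B3LYP-D3(BJ)/def2-SVP as the reference, PBE0-D3(BJ)/def2-TZVP//B3LYP-D3(BJ)/def2-SVP gives a barrier, counted from the reactant at its lowest located minimum, that is 4.5 kcal/mol lower, in electronic energy in the gas phase. Then, with B3LYP-D3(BJ)/def2-SVP as the reference, M06-2X/def2-TZVP//B3LYP-D3(BJ)/def2-SVP gives a barrier, counted from the reactant at its lowest located minimum, that is 3.4 kcal/mol higher, in electronic energy in the gas phase. And for the final level, with B3LYP-D3(BJ)/def2-SVP as the reference, ωB97X-D/def2-SVP//B3LYP-D3(BJ)/def2-SVP gives a barrier, counted from the reactant at its lowest located minimum, that is 6.9 kcal/mol higher, in electronic energy in the gas phase. By experiment this kind of rearrangement runs downhill, even where a calculation makes it uphill: in solution, propargylic sulfenates as a rule turn wholly into the allenyl sulfoxides.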